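Student: What happens in this step between the pyrone and the vinyl oxazole, and where does its barrier stand?

Tutor: Read the groups off the drawing, `O=c1o[cH:4][cH:3][cH:6][cH:9]1.c1coc([CH:7]=[CH2:2])n1>>O=C1O[C@H:4]2[CH:3]=[CH:6][C@@H:9]1[CH2:2][C@H:7]2c1ncco1`. As drawn, from left to right, this step is a Diels-Alder reaction of a 2-pyrone with an alkene. In the pyrone, C9 sits next to the carbonyl carbon of the ring ester, and C4 carries the ring oxygen. C3 and C6 lie between them, each bearing a hydrogen. In the alkene, C7 carries the oxazole ring through the ring carbon that stands between its oxygen and nitrogen, and C2 is a methylene end. Two bonds form: C9-C2 and C4-C7. In the pyrone, C3-C4 and C9-C6 each drop to a single bond, and C6-C3 rises to a double bond. In the alkene, C2-C7 drops to a single bond. New in the product is a six-membered carbocycle of C4, C3, C6, C9, C2 and C7, spanned by the ester bridge between C4 and C9. C4 now bears the ring oxygen and C7, C9 bears the carbonyl carbon and C2, and C7 bears the oxazole ring.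

Electronic energies in the gas phase, barriers from the separated molecules; both levels on geometries from B3LYP-D3(BJ)/def2-SVP. The barrier of this step: 25.7 kcal/mol at B3LYP/def2-SVP; 15.4 kcal/mol at B3LYP-D3(BJ)/def2-SVP; the move, -10.3 kcal/mol. Of its class 180 steps are computed alike: for them that move has a median of -12.4 kcal/mol, and eight of ten lie between -13.5 kcal/mol and -11.0 kcal/mol: this step lies over the upper end of that span. For a next step computed alike expect the barrier at B3LYP-D3(BJ)/def2-SVP within 1.4 kcal/mol of its barrier at B3LYP/def2-SVP plus the class's median: it held in eight of ten or more of these steps. With nothing added this step's barriers at B3LYP/def2-SVP and at B3LYP-D3(BJ)/def2-SVP lie 10.3 kcal/mol apart; the sum with the median, 13.3 kcal/mol, is 2.1 kcal/mol off, outside the allowance. The 180 steps counted do not include this step.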